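`[CoH:6]<-1(<-[C-:3]#[O+])(<-[P:2](C)(C)C)(<-[C-]#[O+])<-[CH:4](=[CH2:5]1)Cn1nnc(CN2C(=O)c3c(cccc3)C2=O)c1`

How high is the barrier when the hydride on Co6 crosses to the alkene that shares the metal with it? Here is the step, from start to end: `[CoH:6]<-1(<-[C-:3]#[O+])(<-[P:2](C)(C)C)(<-[C-]#[O+])<-[CH:4](=[CH2:5]1)Cn1nnc(CN2C(=O)c3c(cccc3)C2=O)c1>>[Co:6](<-[C-]#[O+])(<-[C-:3]#[O+])([CH2:5][CH2:4]Cn1nnc(CN2C(=O)c3c(cccc3)C2=O)c1)<-[P:2](C)(C)C`. What happens here is a hydride shift from cobalt to the inner carbon of a bound alkene. On the drawing, Co6 holds H6 and the alkene C4-C5 side-on, and C4 carries a side chain that runs through a triazole ring to a phthalimide group. At the start Co6 holds trimethylphosphine and two carbon monoxide ligands. Those ligands, C3 and P2 among them, stay on the metal, and the atoms that move are H6, C4 and C5. C4-H6 forms while Co6-H6 and Co6-C4 turn into an agostic contact. The drawing leaves several things open. How does the alkene lie against the Co6-H6 bond? Where does P2 stand relative to H6? How far has H6 travelled at the transition state, and what holds it at the end? What does the climb cost? A neural network potential named OrbMol v2 supplied energies and geometries; OrbMol v2 approximates ωB97M-V/def2-TZVPD, and a small network taught at this level on like steps corrected both geometries and energies. Take the shape at the metal first. At the start the alkene lies across the line from Co6 to H6, and at the transition state it is still partly turned. At the start P2 stands beside H6 on Co6, and at the end it still stands beside H6. Now come the bonds that give way. Co6-H6 moves from 1.47 Å at the start to 1.48 Å at the saddle point and to 1.71 Å at the end. At the start Co6-C4 is 2.03 Å, at the transition state 2.07 Å, at the end 2.18 Å. The new bond comes next. At the transition state C4-H6 is 1.69 Å, at the end 1.17 Å. The alkene carbons have their own story to tell. At the start C4-C5 is 1.41 Å, at the saddle point 1.42 Å, at the end 1.50 Å. At the saddle point Co6-C5 is 2.02 Å, at the end 1.95 Å. The carbon monoxide on C3 deserves a glance too. Co6-C3 runs from 1.81 Å at the start to 1.78 Å in the transition structure and to 1.76 Å at the end. The angle C5-Co6-H6 is 87° in the transition structure. At the end H6 and C4 are held by Co6 in an agostic contact that is not drawn. Now for the climb. Values are gas-phase electronic energy, counted from the starting form. The step passes through a saddle point 12.7 kcal/mol above the start. The path started from one starting conformer. The second minimum sits 3.2 kcal/mol above the first. Keep the following in mind when you use this step. The electronic energies hold no zero-point energy, and a hydrogen moves in this step. This is one step of the cycle, from a complex treated as formed. The complex was taken as a singlet throughout. Forms with the ligands rearranged were not computed, and no other reactive group of the molecule was tried. The drawing fixed which carbon ends on cobalt, and the calculation did not choose it.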